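I take the drawing as it stands: `CC(=O)N(C)[C:4]1=[C:2](C)[O:7][C:3](=[O:10])[C:9]1=[O:1]>>CC(=O)N(C)[C:4]([C:2](C)=[O:7])=[C:9]=[O:1].[C-:3]#[O+:10]`.

The forecaster thought of carbon monoxide leaving the ring. As drawn, from left to right, this step is a loss of carbon monoxide from a furan-2,3-dione to an alpha-oxoketene.

I read the reactant now. It holds a five-membered ring. C3 sits between O7 and C9. C3 carries O10 as a carbonyl oxygen. C9 carries O1 as a carbonyl oxygen too. C2 bears a methyl group. C4 bears a nitrogen with a methyl group and an acetyl group. C2 and C4 share the ring double bond.

Two bonds must break: O7-C3 and C3-C9. That frees C3 with O10 as carbon monoxide, and C3-O10 rises to a triple bond. What stays behind is an open chain. O7-C2 rises to a double bond. C4-C2 drops to a single bond. C9-C4 rises to a double bond. So C9 ends as the central carbon of a ketene, with O1 as its oxygen. I am sure of that much from the drawing alone.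

Now I follow the forecaster's estimate. The forecaster reasoned that the release of carbon monoxide would drive the step. Breaking two ring bonds at once should cost energy, and the ketene should itself be high in energy. The forecaster argued that the nitrogen on C4 would steady the forming ketene and take a little off the barrier, but the premise is probably mistaken, as a nitrogen substituent usually destabilises a ketene. The forecaster concluded that the barrier would suit a decomposition on warming.

Then the shape of the saddle point. The forecaster pictured one motion with both bonds breaking unevenly. O7-C3 should be the weaker and more polar bond, so it should be the more advanced one. The forecaster expected C3-C9 to lag. Both bonds should be substantially broken at the saddle point, and the ketene should be only partly formed. The forecaster concluded that the transition state would be central.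

I turn to the calculation. Energies are given in electronic energy at B3LYP-D3(BJ)/def2-TZVP//B3LYP-D3(BJ)/def2-SVP in the gas phase, unless something else is named, and a barrier is counted from the reactant at its lowest located minimum.

I want the balance of the two sides next. The calculation gives a reaction energy of 17.7 kcal/mol in electronic energy between the separate, relaxed molecules of the two sides at B3LYP-D3(BJ)/def2-TZVP//B3LYP-D3(BJ)/def2-SVP in the gas phase.

How high is the pass? The step needs a barrier in electronic energy above the reactant at its lowest located minimum at B3LYP-D3(BJ)/def2-TZVP//B3LYP-D3(BJ)/def2-SVP in the gas phase that comes to 26.0 kcal/mol. The blind forecast of 29.0 kcal/mol for the barrier in electronic energy above the reactant at its lowest located minimum at B3LYP-D3(BJ)/def2-TZVP//B3LYP-D3(BJ)/def2-SVP in the gas phase was 3.0 kcal/mol too high.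

Now the geometry. I take the two breaking bonds in turn. The starting ring has O7-C3 at 1.39 Å at the reactant end of the path and C3-C9 at 1.56 Å. The optimised saddle point has O7-C3 at 2.13 Å at the transition state. The forecast of 2.08 Å for O7-C3 was 0.05 Å too short, which counts as a hit. The carbon-carbon bond comes in with C3-C9 at 2.11 Å. The forecast of 1.88 Å for C3-C9 was 0.23 Å too short.

Lengths are settled, so I move to the electrons. Bond orders are Wiberg bond orders in the IAO basis and charges are IAO charges, at B3LYP-D3(BJ)/def2-SVP. Around the opening ring, the saddle point shows an O7-C2 bond order of 1.63 at the transition state, a C9-C4 bond order of 1.40 and a C4-C2 bond order of 1.15. The departing unit has a C3-O10 bond order of 2.41, and the ketene end has a C9-O1 bond order of 1.97.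

Three atoms deserve a look at both ends of the climb. For the ring oxygen I have O7 with a charge of -0.31 e at the reactant end of the path and O7 with a charge of -0.41 e at the transition state. For the departing carbon I have C3 with a charge of 0.47 e at the reactant end of the path and C3 with a charge of 0.26 e at the transition state. For the ketene carbon I have C9 with a charge of 0.28 e at the reactant end of the path and C9 with a charge of 0.41 e at the transition state.

How far has each breaking bond come? The bond order of O7-C3 at the transition state, 0.22, is smaller than that of C3-C9, 0.33. O7-C3 has made 79% of its change in bond order at the transition state. C3-C9 has made 62% of its change in bond order. At the transition state, C3-C9 is less advanced than O7-C3. On average the two breaking bonds stand at 70% of their change in bond order at the transition state. On the place of the saddle point along the path, the blind forecast that the transition state would be central does not hold: the saddle point is late.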